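The question is which bonds change in the step `c1cc([C:8]([CH:5]=[C:4]=[O:3])=[O:1])co1.[CH:7]#[CH:6]>>c1cc(-[c:8]2[cH:5][c:4](=[O:3])[cH:6][cH:7][o:1]2)co1`, and how this step stands within its class.

C8 bears the furan ring, attached through the ring carbon next but one to the furan oxygen, and is double-bonded to the ketone oxygen O1. Next to C8 stands C5, a carbon with one hydrogen, double-bonded to C4, and C4 is double-bonded to O3. As drawn, from left to right, this step is a [4+2] cycloaddition of an alpha-oxoketene with an alkyne to a 4H-pyran-4-one.

The partner is acetylene, `[CH:7]#[CH:6]`: C7 and C6 are joined by a triple bond, and each carries one hydrogen. On the right stands one molecule, `[O:3]=[c:4]1[cH:6][cH:7][o:1][c:8](-c2ccoc2)[cH:5]1`, with a new six-membered ring of five carbons and one oxygen. Two bonds are new: O1-C7 joins the ketone oxygen to one alkyne carbon, and C4-C6 joins the ketene carbon to the other. In the new ring, O1 lies between C8 and C7, and C4, with O3 on it, lies between C5 and C6. No pair of atoms joined on the left comes apart. The drawn orders change instead: O1-C8 drops to a single bond, C5-C4 drops to a single bond, C8-C5 rises to a double bond, and C7-C6 drops to a double bond.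

By reaction energy is meant the difference between the separate, relaxed molecules of the two sides; the geometries come from B3LYP-D3(BJ)/def2-SVP and stay the same at both levels; electronic energies in the gas phase are used throughout. From B3LYP-D3(BJ)/def2-SVP to ωB97M-V/def2-TZVP this step's reaction energy goes from -64.9 kcal/mol to -57.4 kcal/mol: a shift of +7.5 kcal/mol. Among the 277 steps counted for this class, shifts run from +4.5 kcal/mol to +7.2 kcal/mol in eight cases of ten, with a median of +6.0 kcal/mol; this step, one of those counted, lies over that span. Given a further step of the class, its reaction energy at B3LYP-D3(BJ)/def2-SVP plus 6.0 kcal/mol stands for the one at ωB97M-V/def2-TZVP, with a margin of 1.5 kcal/mol (how far the span above reaches from its median); the margin tells how well the one level can stand in for the other in this class, not how accurate either is. Worked on this step, -64.9 kcal/mol plus 6.0 kcal/mol makes -58.9 kcal/mol; the value computed at ωB97M-V/def2-TZVP is -57.4 kcal/mol; 1.5 kcal/mol apart, inside the margin; since the margin is the span's longer side, a step beyond the end nearer the median can still lie inside it.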